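`C[C:2](C)=[C:7]=O.Cl[C:3]#[CH:9]`

I start with what has to be made: C2-C9 and C7-C3 are the two bonds that form in `C[C:2](C)=[C:7]=O.Cl[C:3]#[CH:9]>>C[C:2]1(C)[C:7](=O)[C:3](Cl)=[CH:9]1`.

As drawn, from left to right, this step is a [2+2] cycloaddition of a ketene with an alkyne to a cyclobutenone.

I read the partners one at a time. In `C[C:2](C)=[C:7]=O`, C2 carries two methyl groups and is double-bonded to C7. C7 is also double-bonded to oxygen, so it has two neighbours. In `[CH:9]#[C:3]Cl`, C3 and C9 share a triple bond. C3 carries the chlorine and C9 carries the hydrogen.

Now the connections. C2 goes to C9. C7 goes to C3. That pairing puts the carbon with the chlorine beside the carbonyl carbon, and the carbon with the hydrogen beside the carbon with the two methyl groups. I check this against the drawing. The product `C[C:2]1(C)[CH:9]=[C:3](Cl)[C:7]1=O` has a four-membered ring. The ring runs through C2, C7, C3 and C9, and back to C2. C2-C7 drops to a single bond. C3-C9 drops to a double bond. The oxygen stays on C7. C2 ends with four single bonds: to its two methyl groups, to C7 and to C9.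

That settles the drawing. Two things stay open, and I take them one at a time. I fix my conventions for the numbers now. Throughout, energies are given in electronic energy at B3LYP-D3(BJ)/def2-SVP in the gas phase, unless something else is named, and a barrier is counted from the complex of the two partners. For atoms and bonds, the charges are IAO charges and the bond orders are of Wiberg's kind, in the IAO basis.

Where does the transition state lie? The transition state comes at 14% of the stretch of the path in which the bonds change. Judged by how far the bond changes have come, the transition state is early.

The two pairs to look at are C7 with C3 and C2 with C9. 14% into the stretch of the path in which the bonds change, the electronic energy at B3LYP-D3(BJ)/def2-SVP in the gas phase stands at 28.7 kcal/mol above the complex of the two partners; C2-C9 is 2.91 Å long (bond order 0.16), C7-C3 is 1.79 Å long (0.49).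

For the barrier I write down a barrier in electronic energy above the complex of the two partners at B3LYP-D3(BJ)/def2-SVP in the gas phase that comes to 28.7 kcal/mol. Beside it I put a barrier in electronic energy above the complex of the two partners at ωB97M-V/def2-TZVP//B3LYP-D3(BJ)/def2-SVP in the gas phase that comes to 33.8 kcal/mol.

Do C7-C3 and C2-C9 change together or one after the other? Along the path C7-C3 changes before C2-C9. C7-C3 is half changed at 15% of the stretch of the path in which the bonds change, and C2-C9 is half changed at 64% of that stretch. The path runs in two stages through a single transition state, with no minimum between them.

Then I turn to C2-C9, with C7-C3 beside it. 74% into the stretch of the path in which the bonds change, the electronic energy at B3LYP-D3(BJ)/def2-SVP in the gas phase stands at 12.7 kcal/mol above the complex of the two partners; C2-C9 is 2.24 Å long (bond order 0.59), C7-C3 is 1.49 Å long (0.93).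

At 74% of that stretch the path is not yet at its end: the energy there lies 60.2 kcal/mol above the minimum at the product end of the path. The calculation gives a reaction energy of -47.5 kcal/mol in electronic energy between the minima at the two ends of the path at B3LYP-D3(BJ)/def2-SVP in the gas phase.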